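The diene `[CH2:1]=[CH:7][C:6](=[CH2:5])Br` carries a bromine atom on the internal carbon C6, which lies between the methylene end C5 and the carbon C7; C7 in turn is joined to the other methylene end, C1. The alkene `[CH2:3]=[CH:9]C(=O)OC` bears a methyl ester group on C9, while C3 is an unsubstituted methylene end. In the step `Br[C:6]([CH:7]=[CH2:1])=[CH2:5].COC(=O)[CH:9]=[CH2:3]>>COC(=O)[C@@H:9]1[CH2:5][C:6](Br)=[CH:7][CH2:1][CH2:3]1` the bonds C1-C3 and C5-C9 are new bonds, C7-C6 rises to a double bond while C1-C7, C5-C6 and C3-C9 drop to single bonds, and C9 becomes a stereocentre in the carbocycle `COC(=O)[C@H]1CCC=C(Br)C1`. At the saddle point the reacting atoms form a ring of six atoms, in the exo shape with the ester carbonyl group s-cis to the reacting C3-C9 double bond.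

From the structures alone, the forecaster reasoned that the ester group should pull electron density out of the alkene and make it a willing partner for an uncatalysed addition. The bromine was expected to change the rate only marginally. The forecaster thought that joining C9 to C5 would cost something against the alternative connectivity, and that the exo approach would add a further increment. For the reaction energy, the forecaster argued that the trade of two pi bonds for two sigma bonds should make the step strongly energy-releasing.

A convention is needed at this point: what follows is electronic energy at ωB97M-V/def2-TZVP on geometries from B3LYP-D3(BJ)/def2-SVP in the gas phase wherever nothing else is named, with each barrier counted from the separated molecules. For this saddle point the calculation finds a barrier of 16.9 kcal/mol in electronic energy above the separated molecules at ωB97M-V/def2-TZVP//B3LYP-D3(BJ)/def2-SVP in the gas phase. The blind forecast of 21.0 kcal/mol for the barrier in electronic energy above the separated molecules at ωB97M-V/def2-TZVP//B3LYP-D3(BJ)/def2-SVP in the gas phase was 4.1 kcal/mol too high. The two sides of the step are separated by a -48.3 kcal/mol reaction energy in electronic energy between the separate, relaxed molecules of the two sides at ωB97M-V/def2-TZVP//B3LYP-D3(BJ)/def2-SVP in the gas phase. As to this second quantity, the blind forecast of -37.0 kcal/mol for the reaction energy in electronic energy between the separate, relaxed molecules of the two sides at ωB97M-V/def2-TZVP//B3LYP-D3(BJ)/def2-SVP in the gas phase was 11.3 kcal/mol too high.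

The same saddle point can be quoted in other kinds of energy. With vibrations included, going from electronic energy to electronic energy with zero-point energy at B3LYP-D3(BJ)/def2-SVP in the gas phase raises the barrier, counted from the separated molecules, by 1.8 kcal/mol. The enthalpy version is a barrier of 17.9 kcal/mol in enthalpy above the separated molecules at ωB97M-V/def2-TZVP//B3LYP-D3(BJ)/def2-SVP in the gas phase. The harmonic free energy yields a barrier of 31.6 kcal/mol in free energy (harmonic, 1 atm) above the separated molecules at ωB97M-V/def2-TZVP//B3LYP-D3(BJ)/def2-SVP in the gas phase. In the treatment of low modes after Grimme, the entropy of each vibration is placed between that of a harmonic oscillator and that of a free rotor, closer to the rotor the softer the vibration is, while zero-point energy and enthalpy stay harmonic. With it one obtains a barrier of 32.4 kcal/mol in free energy (low modes after Grimme, 1 atm) above the separated molecules at ωB97M-V/def2-TZVP//B3LYP-D3(BJ)/def2-SVP in the gas phase. At the other standard state this becomes a barrier of 30.5 kcal/mol in free energy (low modes after Grimme, 1 M) above the separated molecules at ωB97M-V/def2-TZVP//B3LYP-D3(BJ)/def2-SVP in the gas phase.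

The level of theory remains to be varied on fixed geometries: the barrier in electronic energy above the separated molecules in the gas phase, always with the saddle point and the minima on both sides as optimised at B3LYP-D3(BJ)/def2-SVP, comes to 10.3 kcal/mol at B3LYP-D3(BJ)/def2-SVP, 18.2 kcal/mol at B3LYP/6-31G(d), 10.8 kcal/mol at PBE0-D3(BJ)/def2-TZVP, 17.3 kcal/mol at ωB97X-D/def2-TZVP and 16.9 kcal/mol at ωB97M-V/def2-TZVP.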